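As drawn, `C[C:2]#[N+:3][N-:1]/[C:7](C)=[N:5]/c1ccccc1F>>C[c:2]1[n:3][n:1][c:7](C)[n:5]1-c1ccccc1F` carries a methyl group on C2 and an ortho-fluorophenyl group on N5, and a second methyl group on C7, the carbon next to N5. The step drawn here, read from left to right, is a ring closure of an N-imidoyl nitrile imine to a 4H-1,2,4-triazole. The reactant is an open chain of five atoms, running C2, N3, N1, C7, N5. C2 is joined to N3 by a triple bond, N3 bears a formal positive charge and N1 a formal negative charge, and N1 is joined to C7 by a single bond. C7 is joined to N5 by a double bond, and N5 carries the aryl group as its other substituent. The two ends of this chain, C2 and N5, are the atoms that the step joins: C2-N5 forms as the one new bond. In the same step, C2-N3 drops to a double bond, N1-C7 rises to a double bond and C7-N5 drops to a single bond. The product is a neutral five-membered ring in which N5 bears C2, C7 and the aryl group, and the formal charges are gone. Both barriers are electronic energies in the gas phase, counted from the reactant at its lowest located minimum, on geometries from B3LYP-D3(BJ)/def2-SVP. 4.9 kcal/mol at B3LYP-D3(BJ)/def2-SVP, 5.1 kcal/mol at B3LYP-D3(BJ)/def2-TZVP: this step's barrier moves by +0.2 kcal/mol between the two. The median move among 65 steps of its class computed alike is -0.2 kcal/mol; eight of ten of those steps lie between -0.5 kcal/mol and +0.2 kcal/mol: this step lies at the upper edge of that span. A small median move, -0.2 kcal/mol: the allowance is what to mind; for a next step of this class computed alike, add the class's median to its barrier at B3LYP-D3(BJ)/def2-SVP and allow 0.4 kcal/mol either way for the barrier at B3LYP-D3(BJ)/def2-TZVP: no fewer than eight of ten counted steps lay within the allowance. With nothing added this step's barriers at B3LYP-D3(BJ)/def2-SVP and at B3LYP-D3(BJ)/def2-TZVP lie 0.2 kcal/mol apart; the median puts the sum at 4.7 kcal/mol, a distance of 0.4 kcal/mol: within the allowance; for this one step adding the median widens the miss. This step belongs to the 65 steps counted.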